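In `O=[C:9]=[CH:5]Cl.CC(C)[C:2](C)=[C:6]=O>>CC(C)[C@@:2]1(C)[C:9](=O)[C@H:5](Cl)[C:6]1=O`, two bonds form, C5-C6 and C9-C2, and C5-C9 drops to a single bond, as does C2-C6. As drawn, from left to right, this step is a [2+2] cycloaddition of two ketenes to a cyclobutane-1,3-dione. One reactant, `O=[C:9]=[CH:5]Cl`, is chloroketene: its terminal carbon C5 bears a hydrogen atom and a chlorine atom, and its central carbon C9 is double-bonded to oxygen. The other reactant, `C[C:2](=[C:6]=O)C(C)C`, is a disubstituted ketene: its terminal carbon C2 bears a methyl group and an isopropyl group, and its central carbon C6 is double-bonded to oxygen. Each new bond joins the terminal carbon of one ketene to the central carbon of the other. Both reactants are open-chain molecules, and the product contains a four-membered carbocycle made of C2, C9, C5 and C6. In that ring, C9 and C6 are ketone carbons, C5 carries the hydrogen and the chlorine between the two carbonyl groups, and C2 is a quaternary carbon carrying the methyl and isopropyl groups. Barriers from the separated molecules, in electronic energy, in the gas phase, on geometries optimised at B3LYP-D3(BJ)/def2-SVP. -7.0 kcal/mol: by so much this step's barrier moves from B3LYP/def2-SVP, 25.3 kcal/mol, to B3LYP-D3(BJ)/def2-SVP, 18.3 kcal/mol. For that change the class's median is -6.7 kcal/mol over 50 steps computed alike; eight of ten lie between -8.0 kcal/mol and -5.1 kcal/mol; this step lies inside that span. For a next step of this class computed alike, add the class's median to its barrier at B3LYP/def2-SVP and allow 1.6 kcal/mol either way for the barrier at B3LYP-D3(BJ)/def2-SVP: in the class itself that held for eight of ten or more of the steps. With nothing added this step's barriers at B3LYP/def2-SVP and at B3LYP-D3(BJ)/def2-SVP lie 7.0 kcal/mol apart; with the median added the sum reads 18.6 kcal/mol and misses by 0.3 kcal/mol: within the allowance. The 50 steps counted include this step.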